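In `C[C:1](C)([C:7]#[CH:2])[O:5][S@:3](=O)C1OCCO1>>C[C:1](C)=[C:7]=[CH:2][S:3](=O)(C1OCCO1)=[O:5]`, C2-S3 has to form and C1-O5 has to break. The step drawn here, read from left to right, is a [2,3] rearrangement of a propargyl sulfinate to an allenyl sulfone.

Read on the drawing, C1 carries two methyl groups and is joined to C7, and C7 and C2 make up the alkyne. O5 links C1 to S3, and S3 also carries a ring of five atoms with two oxygens, which stays untouched. On the product side, C7-C1 rises to a double bond and O5-S3 rises to a double bond, while C2-C7, a triple bond on the left, is a double bond on the right. At the transition state the reacting atoms form a ring of five atoms: C1, C7, C2, S3 and O5.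

How high is the barrier of this step, and which of its several correct values is meant when someone quotes one number? What moves when the kind of energy changes, and what when the level changes?

For what comes, unless something else is named, barriers are counted from the reactant at its lowest located minimum and given in electronic energy, in the gas phase, at ωB97M-V/def2-TZVP//B3LYP-D3(BJ)/def2-SVP. The climb to the saddle point then comes out as a 30.4 kcal/mol barrier at ωB97M-V/def2-TZVP//B3LYP-D3(BJ)/def2-SVP in the gas phase, in electronic energy, above the reactant at its lowest located minimum.

Does the figure move with the kind of energy? Zero-point energy is the first term to enter, and the step stands at a 29.1 kcal/mol barrier at ωB97M-V/def2-TZVP//B3LYP-D3(BJ)/def2-SVP in the gas phase, in electronic energy with zero-point energy, above the reactant at its lowest located minimum. Enthalpy comes next, with a 29.0 kcal/mol barrier at ωB97M-V/def2-TZVP//B3LYP-D3(BJ)/def2-SVP in the gas phase, in enthalpy, above the reactant at its lowest located minimum.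

The free energy of activation is the free energy of the saddle point minus that of the reactant, taken at a given temperature and standard state. Its harmonic value is a 29.6 kcal/mol barrier at ωB97M-V/def2-TZVP//B3LYP-D3(BJ)/def2-SVP in the gas phase, in free energy (harmonic, 1 atm), above the reactant at its lowest located minimum. With the low modes treated after Grimme, the calculation places the step at a 29.3 kcal/mol barrier at ωB97M-V/def2-TZVP//B3LYP-D3(BJ)/def2-SVP in the gas phase, in free energy (low modes after Grimme, 1 atm), above the reactant at its lowest located minimum. The standard state is the last choice here. It brings a 29.6 kcal/mol barrier at ωB97M-V/def2-TZVP//B3LYP-D3(BJ)/def2-SVP in the gas phase, in free energy (harmonic, 1 M), above the reactant at its lowest located minimum. Beside it stands a 29.3 kcal/mol barrier at ωB97M-V/def2-TZVP//B3LYP-D3(BJ)/def2-SVP in the gas phase, in free energy (low modes after Grimme, 1 M), above the reactant at its lowest located minimum.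

Now the level of theory: what do other levels give on the same geometries? Level after level on the same structures (the saddle point and the minima on both sides, from B3LYP-D3(BJ)/def2-SVP), the barrier in electronic energy above the reactant at its lowest located minimum in the gas phase reads 28.6 kcal/mol at B3LYP-D3(BJ)/def2-SVP, 27.0 kcal/mol at B3LYP/6-31G(d), 35.6 kcal/mol at M06-2X/6-311+G(d,p), 23.2 kcal/mol at PBE0-D3(BJ)/def2-TZVP and 30.4 kcal/mol at ωB97M-V/def2-TZVP.

How far does each stand from the level of the geometry? Taking them in turn, with B3LYP-D3(BJ)/def2-SVP as the reference, B3LYP/6-31G(d)//B3LYP-D3(BJ)/def2-SVP gives a barrier, counted from the reactant at its lowest located minimum, that is 1.6 kcal/mol lower, in electronic energy in the gas phase. Next, with B3LYP-D3(BJ)/def2-SVP as the reference, M06-2X/6-311+G(d,p)//B3LYP-D3(BJ)/def2-SVP gives a barrier, counted from the reactant at its lowest located minimum, that is 7.0 kcal/mol higher, in electronic energy in the gas phase. Then, with B3LYP-D3(BJ)/def2-SVP as the reference, PBE0-D3(BJ)/def2-TZVP//B3LYP-D3(BJ)/def2-SVP gives a barrier, counted from the reactant at its lowest located minimum, that is 5.4 kcal/mol lower, in electronic energy in the gas phase.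

Where does the step lead, once the sulfone `CC(C)=C=CS(=O)(=O)C1OCCO1` is reached? The step has a -2.2 kcal/mol reaction energy at B3LYP-D3(BJ)/def2-SVP in the gas phase, in electronic energy, between the minima at the two ends of the path. The path shows a -13.3 kcal/mol reaction energy at ωB97M-V/def2-TZVP//B3LYP-D3(BJ)/def2-SVP in the gas phase, in electronic energy, between the minima at the two ends of the path.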